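The drawing to read is `C=C(Cc1ccccc1)/[CH:1]=[CH:4]\[CH:9]=[CH:2]/[CH3:8]>>C=C(Cc1ccccc1)[CH2:1]/[CH:4]=[CH:9]\[CH:2]=[CH2:8]`. On the left, the chain ends at C8, a methyl carbon attached to C2, and H8 is one of its three hydrogens. At the other end of the diene stands C1, and C1 carries a carbon bearing a terminal methylene and a benzyl group. Between those ends sit the double bonds C4-C1 and C2-C9, linked by the single bond C9-C4. On the right, the former H8 sits on C1. So H8-C1 forms and H8-C8 breaks. C8-C2 and C9-C4 each rise to a double bond, while C2-C9 and C4-C1 each drop to a single bond.

As drawn, from left to right, this step is a [1,5]-sigmatropic hydrogen shift.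

Anyone planning a route wants two plain answers from this. How high is the barrier, and how far does that number differ from one level of theory to the next? And where does the right side of the drawing stand against the left?

For the numbers, the level is B3LYP-D3(BJ)/def2-SVP in the gas phase and the energies are given in electronic energy, unless something else is named; a barrier is counted from the reactant at its lowest located minimum. The saddle point and the minima on both sides were optimised at B3LYP-D3(BJ)/def2-SVP, and every other level here is a single point on those geometries.

On those geometries, the calculation has a barrier in electronic energy above the reactant at its lowest located minimum at B3LYP-D3(BJ)/def2-SVP in the gas phase that comes to 37.0 kcal/mol. Beside it stands a reaction energy in electronic energy between the separate, relaxed molecules of the two sides at B3LYP-D3(BJ)/def2-SVP in the gas phase that comes to 3.6 kcal/mol.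

Now the two levels whose names begin like that one. The first of these single points brings a barrier in electronic energy above the reactant at its lowest located minimum at B3LYP/6-31G(d)//B3LYP-D3(BJ)/def2-SVP in the gas phase that comes to 41.7 kcal/mol. The two sides of the drawing then show a reaction energy in electronic energy between the separate, relaxed molecules of the two sides at B3LYP/6-31G(d)//B3LYP-D3(BJ)/def2-SVP in the gas phase that comes to 6.2 kcal/mol. Set against B3LYP-D3(BJ)/def2-SVP, B3LYP/6-31G(d)//B3LYP-D3(BJ)/def2-SVP raises the barrier, counted from the reactant at its lowest located minimum, by 4.7 kcal/mol, both in electronic energy in the gas phase.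

What does another basis set give? The step now costs a barrier in electronic energy above the reactant at its lowest located minimum at B3LYP-D3(BJ)/def2-TZVP//B3LYP-D3(BJ)/def2-SVP in the gas phase that comes to 38.5 kcal/mol. Paired with that comes a reaction energy in electronic energy between the separate, relaxed molecules of the two sides at B3LYP-D3(BJ)/def2-TZVP//B3LYP-D3(BJ)/def2-SVP in the gas phase that comes to 3.5 kcal/mol. Set against B3LYP-D3(BJ)/def2-SVP, B3LYP-D3(BJ)/def2-TZVP//B3LYP-D3(BJ)/def2-SVP raises the barrier, counted from the reactant at its lowest located minimum, by 1.5 kcal/mol, both in electronic energy in the gas phase.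

Three levels with other names remain. The next single point offers a barrier in electronic energy above the reactant at its lowest located minimum at M06-2X/6-31G(d)//B3LYP-D3(BJ)/def2-SVP in the gas phase that comes to 38.3 kcal/mol. For the two sides there is a reaction energy in electronic energy between the separate, relaxed molecules of the two sides at M06-2X/6-31G(d)//B3LYP-D3(BJ)/def2-SVP in the gas phase that comes to 2.5 kcal/mol. Set against B3LYP-D3(BJ)/def2-SVP, M06-2X/6-31G(d)//B3LYP-D3(BJ)/def2-SVP raises the barrier, counted from the reactant at its lowest located minimum, by 1.3 kcal/mol, both in electronic energy in the gas phase.

Then the step stands at a barrier in electronic energy above the reactant at its lowest located minimum at ωB97X-D/6-311+G(d,p)//B3LYP-D3(BJ)/def2-SVP in the gas phase that comes to 38.2 kcal/mol. Next to it comes a reaction energy in electronic energy between the separate, relaxed molecules of the two sides at ωB97X-D/6-311+G(d,p)//B3LYP-D3(BJ)/def2-SVP in the gas phase that comes to 1.4 kcal/mol. Set against B3LYP-D3(BJ)/def2-SVP, ωB97X-D/6-311+G(d,p)//B3LYP-D3(BJ)/def2-SVP raises the barrier, counted from the reactant at its lowest located minimum, by 1.2 kcal/mol, both in electronic energy in the gas phase.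

The remaining single point delivers a barrier in electronic energy above the reactant at its lowest located minimum at ωB97M-V/def2-TZVP//B3LYP-D3(BJ)/def2-SVP in the gas phase that comes to 38.5 kcal/mol. With it goes a reaction energy in electronic energy between the separate, relaxed molecules of the two sides at ωB97M-V/def2-TZVP//B3LYP-D3(BJ)/def2-SVP in the gas phase that comes to 1.1 kcal/mol. Set against B3LYP-D3(BJ)/def2-SVP, ωB97M-V/def2-TZVP//B3LYP-D3(BJ)/def2-SVP raises the barrier, counted from the reactant at its lowest located minimum, by 1.6 kcal/mol, both in electronic energy in the gas phase.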